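Read off `C=[C:1](/[C:2](C)=[CH:3]\C)[NH2:4]>>C=[C:1]1[C-:2](C)[C@H:3](C)[NH2+:4]1`, N4-C3 forms and C2-C3 drops to a single bond. In this step a carbon-nitrogen bond forms and a carbon-carbon double bond becomes a single bond; the steps of its class, steps that start from one molecule, taken from a public data set and computed anew, all share this pattern of bonds between the same elements. For the class it counts which bonds change and which of them share an atom, nothing else in the molecule; no member has more than 10 non-hydrogen atoms.

The reactant is an open-chain diene of six carbons and one nitrogen, drawn without formal charges. Its two carbon-carbon double bonds stand on either side of C1-C2: one runs from a terminal methylene carbon to C1, the other is C2-C3. C1 carries the amino group, whose nitrogen is N4 with its two hydrogens. C2 carries a methyl group. C3 carries one hydrogen and a methyl group. N4 is joined to C1 alone, and the atoms N4, C1, C2 and C3 run in a row, so a bond between the two ends of that row closes a ring of four atoms. The product is that ring, drawn with two formal charges. N4 now has bonds to C1 and C3 beside its two hydrogens and bears the positive charge. C2 has three bonds to carbon and bears the negative charge. C3 has four different neighbours, namely N4, C2, a hydrogen and a methyl group, and is drawn as a stereocentre.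

Both barriers are electronic energies in the gas phase, counted from the minimum at the reactant end of the path, on geometries from B3LYP-D3(BJ)/def2-SVP. +0.5 kcal/mol: by so much this step's barrier moves from B3LYP/def2-SVP, 67.3 kcal/mol, to B3LYP-D3(BJ)/def2-SVP, 67.8 kcal/mol. The 96 steps of its class computed alike show -0.4 kcal/mol in the median for that change, eight of ten between -1.3 kcal/mol and +0.4 kcal/mol: this step lies over the upper end of that span. In the median the class hardly moves, by -0.4 kcal/mol: what matters is the allowance; take the barrier at B3LYP/def2-SVP of a next step computed alike and add the median of its class; the barrier at B3LYP-D3(BJ)/def2-SVP should lie within 0.9 kcal/mol of that: the sum lay that near in eight of ten or more of the steps counted. Left as it stands, this step's 67.3 kcal/mol at B3LYP/def2-SVP lies 0.5 kcal/mol from its barrier at B3LYP-D3(BJ)/def2-SVP; the sum with the median, 66.9 kcal/mol, is 0.9 kcal/mol off, within the allowance; for this one step adding the median widens the miss; the allowance is the greater distance from the median to an end of the span, so a step past the end nearer the median may still lie within it. The 96 steps counted include this step.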